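`C/[CH:7]=[CH:4]/[CH:1]=[CH:3]/CO.N#C[CH:9]=[CH2:5]`

The ring of six atoms in which the bonds change runs through C7, C4, C1, C3, C9 and C5 in the reaction `C/[CH:7]=[CH:4]/[CH:1]=[CH:3]/CO.N#C[CH:9]=[CH2:5]>>C[C@H:7]1[CH:4]=[CH:1][C@@H:3](CO)[C@H:9](C#N)[CH2:5]1`. As drawn, from left to right, this step is a Diels-Alder reaction. The left side holds two molecules. One is an open-chain diene, whose double bonds C7-C4 and C1-C3, each drawn trans, are joined by the single bond C4-C1. At the ends of this diene, C7 bears a methyl group and C3 a hydroxymethyl group. The other molecule is acrylonitrile, the dienophile, whose double bond is C5-C9: C9 bears the cyano group and C5 is a methylene end. The right side holds one molecule, a cyclohexene with C4-C1 as its ring double bond. Two bonds form between the partners. C7-C5 is a new bond from the methyl-bearing end of the diene to the methylene end of acrylonitrile, and C3-C9 is a new bond from the hydroxymethyl-bearing end to the cyano-bearing carbon. C4-C1 rises to a double bond, whereas C7-C4, C1-C3 and C5-C9 each drop to a single bond. The product is drawn with a defined configuration at C7, C3 and C9. The transition state in the calculation is the exo form, with the cyano group as the reference group. In this class two molecules become one; each reaction energy is the difference between the separate, relaxed molecules of the two sides: what the product side has, less what the reactant side has; everything here is at B3LYP-D3(BJ)/def2-SVP in the gas phase, the geometries and harmonic frequencies too; free energies are for ideal gases at 298.15 K, each species at 1 atm. This step's reaction energy is -44.7 kcal/mol in electronic energy and -24.7 kcal/mol in free energy: a correction of +20.0 kcal/mol. The entropy term alone comes to +15.8 kcal/mol: the product is one molecule where two moved and turned freely, and that motion is now vibration; beside the entropy term stands +4.2 kcal/mol of zero-point energy and thermal enthalpy. For the 22,021 computed steps of whatever class in which two molecules become one, the largest with 28 non-hydrogen atoms, the median of the corrections is +18.1 kcal/mol and four in five fall between +16.1 kcal/mol and +19.7 kcal/mol; so a step of no known class is estimated by its electronic reaction energy plus 18.1 kcal/mol, with 2.0 kcal/mol as the margin. That margin comes from the classes counted, most of them cycloadditions, and does not hold for every class: many steps that join two molecules add only about 15 kcal/mol. Set apart as this class, 4,078 counted steps show a median correction of +18.9 kcal/mol, with +17.3 kcal/mol to +19.7 kcal/mol for four in five; the step told here stands over that range. With the class known, add 18.9 kcal/mol to a further step's electronic reaction energy to get the one in free energy, with a margin of 1.6 kcal/mol, that range's farthest reach from its median; such a margin covers the correction alone and says nothing of how accurate either reaction energy is. On this step the coarser rule gives -26.6 kcal/mol against -24.7 kcal/mol computed: 1.9 kcal/mol apart, inside the coarser rule's margin of 2.0 kcal/mol. Worked with the class's median, -44.7 kcal/mol plus 18.9 kcal/mol comes to -25.8 kcal/mol, 1.1 kcal/mol from the computed -24.7 kcal/mol, inside the class's margin of 1.6 kcal/mol; here the class's rule comes nearer; a step beyond the end of the class's range that lies nearer the median can still lie inside the class's margin, which is that range's longer side.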